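Question: how high is the barrier of this step, and what does that figure mean as the kind of energy and the level of theory change?

The reaction `C/[CH:2]=[CH:9]/[CH:4]=[CH:8]/C.FC[CH:1]=[O:5]>>C[C@@H:2]1[CH:9]=[CH:4][C@H:8](C)[O:5][C@@H:1]1CF` carries a methyl group on each diene end, C2 and C8, and a fluoromethyl group on the carbonyl carbon C1, next to O5. The new bonds C2-C1 and C8-O5 close a ring of six atoms in the product. C9-C4 rises to a double bond, and C2-C9 and C4-C8 drop to single bonds. C1-O5 drops to a single bond. The step drawn here, read from left to right, is a hetero-Diels-Alder reaction of a diene with a heterodienophile.

What should the structures lead one to expect? The forecaster judged the carbonyl a poor dienophile next to an activated alkene. The forecaster thought that the fluoromethyl group would lower the empty orbital of the carbonyl and help a little. The two methyl groups were expected to help the orbital match, but the forecaster mistakenly thought that they would also make the cisoid shape costlier to reach; in this E,E diene they point outward and do not crowd that shape. The barrier was expected to lie noticeably above that of a good all-carbon cycloaddition. The forecaster reasoned that a carbon-oxygen sigma bond replacing the carbon-oxygen pi bond would be a modest gain, so the energy released should be smaller than in a carbon-only cycloaddition.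

At the transition state the reacting atoms form a ring of six atoms in an endo shape. The setting, unless another is named: electronic energy, ωB97M-V/def2-TZVP//B3LYP-D3(BJ)/def2-SVP, the gas phase, with a barrier measured from the separated molecules. The calculation places this saddle point at a 19.9 kcal/mol barrier at ωB97M-V/def2-TZVP//B3LYP-D3(BJ)/def2-SVP in the gas phase, in electronic energy, above the separated molecules. The blind forecast of 25.0 kcal/mol for the barrier in electronic energy above the separated molecules at ωB97M-V/def2-TZVP//B3LYP-D3(BJ)/def2-SVP in the gas phase came out 5.1 kcal/mol too high.

Now the kinds of energy. Zero-point energy comes first and yields a 22.6 kcal/mol barrier at ωB97M-V/def2-TZVP//B3LYP-D3(BJ)/def2-SVP in the gas phase, in electronic energy with zero-point energy, above the separated molecules. Enthalpy brings a 21.4 kcal/mol barrier at ωB97M-V/def2-TZVP//B3LYP-D3(BJ)/def2-SVP in the gas phase, in enthalpy, above the separated molecules. The free energy of activation is the difference in Gibbs free energy between the saddle point and the separated molecules at a given temperature and standard state. Its harmonic form gives a 35.9 kcal/mol barrier at ωB97M-V/def2-TZVP//B3LYP-D3(BJ)/def2-SVP in the gas phase, in free energy (harmonic, 1 atm), above the separated molecules. The low modes after Grimme give a 36.0 kcal/mol barrier at ωB97M-V/def2-TZVP//B3LYP-D3(BJ)/def2-SVP in the gas phase, in free energy (low modes after Grimme, 1 atm), above the separated molecules. The molar standard state brings a 34.0 kcal/mol barrier at ωB97M-V/def2-TZVP//B3LYP-D3(BJ)/def2-SVP in the gas phase, in free energy (harmonic, 1 M), above the separated molecules. With the Grimme low modes, that standard state yields a 34.1 kcal/mol barrier at ωB97M-V/def2-TZVP//B3LYP-D3(BJ)/def2-SVP in the gas phase, in free energy (low modes after Grimme, 1 M), above the separated molecules.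

The geometries stay, and the level of theory changes. On the geometries optimised at B3LYP-D3(BJ)/def2-SVP, the saddle point's and those of the minima on both sides, the barrier in electronic energy above the separated molecules in the gas phase comes to 14.0 kcal/mol at B3LYP-D3(BJ)/def2-SVP, 13.9 kcal/mol at B3LYP-D3(BJ)/6-31G(d), 19.9 kcal/mol at M06-2X/def2-TZVP, 16.1 kcal/mol at PBE0-D3(BJ)/def2-TZVP and 19.9 kcal/mol at ωB97M-V/def2-TZVP. Each of the other levels can also stand beside the geometry's own. The same functional with the other basis set comes first: set against B3LYP-D3(BJ)/def2-SVP, B3LYP-D3(BJ)/6-31G(d)//B3LYP-D3(BJ)/def2-SVP moves the barrier, counted from the separated molecules, by 0.1 kcal/mol: the two values count as about the same; both barriers are in electronic energy in the gas phase. Next, set against B3LYP-D3(BJ)/def2-SVP, M06-2X/def2-TZVP//B3LYP-D3(BJ)/def2-SVP raises the barrier, counted from the separated molecules, by 5.9 kcal/mol; both barriers are in electronic energy in the gas phase. Last, set against B3LYP-D3(BJ)/def2-SVP, PBE0-D3(BJ)/def2-TZVP//B3LYP-D3(BJ)/def2-SVP raises the barrier, counted from the separated molecules, by 2.1 kcal/mol; both barriers are in electronic energy in the gas phase.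

The step leads to the dihydropyran ring of the product. The path ends with a reaction energy of -23.2 kcal/mol at ωB97M-V/def2-TZVP//B3LYP-D3(BJ)/def2-SVP in the gas phase, in electronic energy, between the minima at the two ends of the path. The same ends show a reaction energy of -20.9 kcal/mol at B3LYP-D3(BJ)/def2-SVP in the gas phase, in electronic energy, between the minima at the two ends of the path. The relaxed molecules show a reaction energy of -29.8 kcal/mol at ωB97M-V/def2-TZVP//B3LYP-D3(BJ)/def2-SVP in the gas phase, in electronic energy, between the separate, relaxed molecules of the two sides. The blind forecast of -22.0 kcal/mol for the reaction energy in electronic energy between the separate, relaxed molecules of the two sides at ωB97M-V/def2-TZVP//B3LYP-D3(BJ)/def2-SVP in the gas phase came out 7.8 kcal/mol too high.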